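What has to change in `N#C[C:8]1=[C:2](c2ccoc2)[C@@H:9]2O[C@H:6]1[CH:5]=[CH:4]2>>N#C[C:8]#[C:2]c1ccoc1.o1[cH:9][cH:4][cH:5][cH:6]1`, and what does the step come to between its two sides?

Two bonds have to break, C9-C2 and C6-C8, and no bond forms between atoms that were apart. As drawn, from left to right, this step is a retro-Diels-Alder loss of an alkyne from a 7-oxanorbornadiene to a furan. The reactant is a bicycle: a six-membered carbon ring with two double bonds, spanned by one oxygen bridge. C9 and C6 are its bridgehead carbons, and each carries one hydrogen. One two-carbon bridge is the double bond C8-C2, and the other is the double bond C4-C5. C8 bears the cyano group. C2 bears a furyl group, a furan ring attached through one of its beta carbons. C9-C2 joins the furyl-bearing carbon to one bridgehead, and C6-C8 joins the cyano-bearing carbon to the other. Neither C8 nor C2 carries a hydrogen on either side.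

One molecule stands on the left and two stand on the right. The pair C8 and C2 is now an alkyne, with the cyano group at one end and the furyl group at the other, and C8-C2 rises to a triple bond. The other product is an unsubstituted furan, whose five ring atoms are C9, C4, C5, C6 and the former bridging oxygen. In this ring C9-C4 rises to a double bond, C5-C6 rises to a double bond, and C4-C5 drops to a single bond.

Each reaction energy is the difference between the separate, relaxed molecules of the two sides: what the product side has, less what the reactant side has; in this class one molecule becomes two; the level is B3LYP-D3(BJ)/def2-SVP in the gas phase, for geometries and harmonic frequencies too; 298.15 K, every species an ideal gas at 1 atm. This step's reaction energy: 14.6 kcal/mol in electronic energy, -1.7 kcal/mol in free energy; the correction is -16.3 kcal/mol. One molecule ends as two, so vibration has turned into free motion: the entropy term alone comes to -14.2 kcal/mol; beside the entropy term stands -2.1 kcal/mol of zero-point energy and thermal enthalpy. Class aside, over 8,144 computed steps in which one molecule becomes two, none larger than 24 non-hydrogen atoms, the median correction is -15.1 kcal/mol, four in five from -17.1 kcal/mol to -13.3 kcal/mol; without a class to go by, the estimate is the electronic reaction energy less 15.1 kcal/mol, give or take 2.0 kcal/mol. The margin is too narrow for some kinds of splitting, though, which take off about 18 kcal/mol. -15.6 kcal/mol is the median correction of 242 counted steps of this one class; four in five of them lie from -17.3 kcal/mol to -14.8 kcal/mol; this step's own correction lies inside that range. The reaction energy in free energy of a further step of this class is estimated by its electronic reaction energy less 15.6 kcal/mol, the margin being 1.7 kcal/mol, that range's farthest reach from its median; it is the correction's spread that the margin measures: how accurate the reaction energy is at this level is another matter. This step by the coarser rule: -0.5 kcal/mol, against -1.7 kcal/mol from the calculation, a gap of 1.2 kcal/mol, inside that rule's margin of 2.0 kcal/mol. By the class's median, 14.6 kcal/mol less 15.6 kcal/mol, the estimate for this step is -1.0 kcal/mol: a gap of 0.7 kcal/mol to the computed -1.7 kcal/mol, inside the class's margin of 1.7 kcal/mol; the nearer estimate is the class's. This step's electronic reaction energy is better taken from ωB97M-V/def2-TZVP, which on the same geometries gives +19.0 kcal/mol. In free energy that makes +2.7 kcal/mol, so the sign there depends on the level.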